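Which groups sit on or next to the reacting atoms? The reaction as drawn is `O=C(C(F)(F)F)[C:2]#[N+:1][S-:4].CN(c1ccccc1)[C:5]#[N:3]>>CN(c1ccccc1)[c:5]1[s:4][n:1][c:2](C(=O)C(F)(F)F)[n:3]1`. The left side holds two molecules. The first, `O=C(C(F)(F)F)[C:2]#[N+:1][S-:4]`, is an open chain. S4 stands at its end, carries a negative formal charge and is bonded to N1 alone. N1 carries a positive formal charge and a triple bond to C2. C2 is bonded in turn to a carbonyl carbon, and that carbon bears a trifluoromethyl group. The second molecule, `CN(c1ccccc1)[C:5]#[N:3]`, has a triple bond between N3 and C5. N3 is a terminal atom, and C5 is bonded to an amine nitrogen that bears a methyl group and a phenyl ring.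

As drawn, from left to right, this step is a 1,3-dipolar cycloaddition of a nitrile sulfide to a cyano group.

What stands on the right? The right side is one molecule, `CN(c1ccccc1)[c:5]1[s:4][n:1][c:2](C(=O)C(F)(F)F)[n:3]1`, with a new five-membered ring and no formal charge on any atom.

Which atoms make up that ring? In order, they are C5, S4, N1, C2 and N3, and N3 is bonded back to C5.

Which bonds are new? Two bonds form: C2-N3 and S4-C5. Each of them joins an atom of the nitrile sulfide to an atom of the cyano group: C2 and S4 come from the first molecule, N3 and C5 from the second.

Which bonds are gone? No bond breaks. C2-N1 and N3-C5 are triple bonds on the left and ring bonds on the right.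

The energies are electronic, in the gas phase; a reaction energy is the difference between the separate, relaxed molecules of the two sides; the two levels differ in how the energy is computed, not in the structures: the geometries are those of B3LYP-D3(BJ)/def2-SVP. For this step the calculation gives a reaction energy of -62.8 kcal/mol at M06-2X/def2-TZVP and of -69.1 kcal/mol at ωB97M-V/def2-TZVP; that is a shift of -6.3 kcal/mol. For this class (68 counted steps), the shift has its median at -5.0 kcal/mol; -5.7 kcal/mol to -4.2 kcal/mol holds eight of ten; among those counted, this step lies under that span. For a further step in this class, its reaction energy at M06-2X/def2-TZVP less 5.0 kcal/mol stands for the one at ωB97M-V/def2-TZVP, with a margin of 0.8 kcal/mol, as far as that span reaches from the median; the margin is on the shift between the two levels alone, not on how accurate either level is. This step by the rule: -62.8 kcal/mol less 5.0 kcal/mol comes to -67.8 kcal/mol; the value computed at ωB97M-V/def2-TZVP is -69.1 kcal/mol, a gap of 1.3 kcal/mol, outside the margin; without the median shift the two values lie 6.3 kcal/mol apart.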